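Question: how does `CC(C)=C(N)[N+]#C[O-]` close to the four-membered ring of `CC1(C)C(=O)N=C1N`, where does the transition state lie, and how high is the barrier?

Start from the labelled reaction, `C[C:4](C)=[C:6](N)[N+:3]#[C:2][O-]>>C[C:4]1(C)[C:2](=O)[N:3]=[C:6]1N`. C4 carries two methyl groups and is drawn with a double bond to C6. C6 carries an amino group and is bonded to N3. N3 is drawn with a positive formal charge and a triple bond to C2, and C2 ends in an oxygen drawn with a negative formal charge. In the product C2 is a carbonyl carbon inside a ring made of C4, C2, N3 and C6. One new bond is needed for that: C4-C2 forms. As drawn, C6-C4 drops to a single bond, N3-C2 drops from a triple to a single bond, and C6-N3 rises to a double bond.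

The forecaster reasoned that the amino group on C6 pushes electron density through the alkene toward C4. It reasoned that the two methyl groups add to this (probably a mistake, as methyl groups on C4 tend to polarise the alkene toward C6), so that C4 would attack C2 readily. The forecaster pictured C2 as a carbon short of electrons, with its oxygen ready to become a carbonyl. The cost was expected to come from making a small ring and from bending the chain at N3 until C2 could reach C4. The forecaster mistook the starting group, an ordinary isocyanate drawn in a charge-separated resonance form, for a high-energy arrangement, and so assumed that the new bond should still be long at the saddle point and the barrier should stay low.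

Now the saddle point. The reacting atoms form a ring of four atoms there, and the calculation gives a C4-C2 distance of 2.11 Å at the transition state, against a C4-C2 distance of 1.57 Å at the product end of the path. On this distance: the blind forecast of 2.20 Å for C4-C2 at the transition state came out 0.09 Å too long, which counts as a hit. For the electron count, the charges are IAO charges and the bond orders are of Wiberg's kind, in the IAO basis, at B3LYP-D3(BJ)/def2-SVP. The calculation gives C4-C2 with a bond order of 0.36 at the transition state, and C4-C2 has made 38% of its change in bond order. As for its place on the path, the transition state is early. The mode across the saddle point has a single imaginary frequency of 417i cm-1, and the path runs in one stage.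

Then the energies: energies are given in electronic energy at ωB97M-V/def2-TZVP//B3LYP-D3(BJ)/def2-SVP in the gas phase, unless something else is named, and a barrier is counted from the minimum at the reactant end of the path. The calculation gives a 27.3 kcal/mol barrier in electronic energy above the minimum at the reactant end of the path at ωB97M-V/def2-TZVP//B3LYP-D3(BJ)/def2-SVP in the gas phase. The step ends with a reaction energy in electronic energy between the minima at the two ends of the path at ωB97M-V/def2-TZVP//B3LYP-D3(BJ)/def2-SVP in the gas phase that comes to -1.1 kcal/mol. On the barrier: the blind forecast of 17.0 kcal/mol for the barrier in electronic energy above the minimum at the reactant end of the path at ωB97M-V/def2-TZVP//B3LYP-D3(BJ)/def2-SVP in the gas phase came out 10.3 kcal/mol too low.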